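Let us start at the board with what is drawn: `CS(=O)(=O)[C:9]([CH:4]=[CH2:1])=[CH2:2].c1coc(C[CH:3]=[O:8])n1>>CS(=O)(=O)[C:9]1=[CH:4][CH2:1][O:8][C@@H:3](Cc2ncco2)[CH2:2]1` and, beside it, `CS(=O)(=O)[C:9]([CH:4]=[CH2:1])=[CH2:2].FC[CH:3]=[O:8]>>CS(=O)(=O)[C:9]1=[CH:4][CH2:1][O:8][C@@H:3](CF)[CH2:2]1`. The diene `[CH2:1]=[CH:4][C:9](=[CH2:2])S(C)(=O)=O` is the same in both reactions, with the methyl sulfone group on C9 and with C2 and C1 as its two ends. The aldehyde partner brings C3 and O8. C2-C3 forms and C1-O8 forms, and a ring of six atoms closes. C9-C4 rises to a double bond, C2-C9 and C4-C1 drop to single bonds, and C3-O8 drops to a single bond.

The one change sits on the aldehyde. The methylene carbon attached to C3 carries an oxazol-2-yl group in one member and a fluoro group in the other. The group stands on no reacting atom; it is one carbon away from C3. What does this change do to the barrier? Does it reach C2-C3, the new bond at C3? And does it reach C1-O8, at the other end of the ring?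

For the energies, unless something else is named, barriers are counted from the separated molecules and given in electronic energy, in the gas phase, at ωB97M-V/def2-TZVP//B3LYP-D3(BJ)/def2-SVP. Each member's transition state is the exo one; the endo paths are not compared here. Now the barrier itself: from the fluoro member to the oxazol-2-yl member the barrier in electronic energy above the separated molecules at ωB97M-V/def2-TZVP//B3LYP-D3(BJ)/def2-SVP in the gas phase goes down by 2.0 kcal/mol, from 23.8 kcal/mol to 21.8 kcal/mol.

Let us turn to the two saddle points and take the bonds in turn, with C2-C3 as our starting point and C1-O8 as the next to ask about. Before we read them, the charges are IAO charges and the bond orders are of Wiberg's kind, in the IAO basis, at B3LYP-D3(BJ)/def2-SVP. How much of its change in bond order has each new bond made at the transition state, and what charge sits on each of the four atoms that join up? Setting the members side by side, the two members are about the same in the share of its change in bond order that C2-C3 has made, the share of its change in bond order that C1-O8 has made, the charge on C2, the charge on C1, the charge on C3 and the charge on O8, all at the transition state.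

Where on the path does the saddle point stand? Here the transition state is central in both members.

And where does the step end, once the ring is closed? For the two products, the reaction energy in electronic energy between the separate, relaxed molecules of the two sides at ωB97M-V/def2-TZVP//B3LYP-D3(BJ)/def2-SVP in the gas phase for the fluoro member, -33.4 kcal/mol, and that for the oxazol-2-yl member, -33.4 kcal/mol, are about the same.

Last, we go back to the barrier, this time at the level of the geometries: the barrier in electronic energy above the separated molecules at B3LYP-D3(BJ)/def2-SVP in the gas phase for the fluoro member, 17.7 kcal/mol, is higher than that for the oxazol-2-yl member, 14.9 kcal/mol.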